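In `Clc1ccc([C:9]#[N+:7][S-:4])cc1.O=C[CH:6]=[CH2:1]>>O=C[C@H:6]1[S:4][N:7]=[C:9](c2ccc(Cl)cc2)[CH2:1]1`, C9 carries the chlorophenyl group and is bonded to N7, which is bonded to S4. N7 bears the formal positive charge and S4 the formal negative one. On the other partner, C6 carries the aldehyde group and C1 is the methylene end of the carbon-carbon double bond. C9-C1 forms, S4-C6 forms, C9-N7 drops to a double bond and C1-C6 drops to a single bond, so a five-membered ring closes through S4, N7, C9, C1 and C6.

The step drawn here, read from left to right, is a 1,3-dipolar cycloaddition of a nitrile sulfide to an alkene.

The forecaster reasoned that the nitrile sulfide would be a reactive, high-energy dipole with a small gap to the activated alkene. The barrier should therefore stay low. A small extra cost was expected from the s-cis carbonyl group at the transition state. The forecaster judged that the dipole would be an unstable species. Two strong new bonds would replace a pi bond and a weak pi system of the dipole. The reaction should therefore run strongly downhill.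

The question now is the height of the barrier, and that needs a convention. Energies are given in electronic energy at ωB97M-V/def2-TZVP//B3LYP-D3(BJ)/def2-SVP in the gas phase, unless something else is named, and a barrier is counted from the separated molecules. The calculation finds a 5.5 kcal/mol barrier in electronic energy above the separated molecules at ωB97M-V/def2-TZVP//B3LYP-D3(BJ)/def2-SVP in the gas phase. The blind forecast of 10.0 kcal/mol for the barrier in electronic energy above the separated molecules at ωB97M-V/def2-TZVP//B3LYP-D3(BJ)/def2-SVP in the gas phase lies 4.5 kcal/mol over the calculated value.

That figure belongs to one kind of energy among several. Zero-point motion comes in next, with a 6.7 kcal/mol barrier in electronic energy with zero-point energy above the separated molecules at ωB97M-V/def2-TZVP//B3LYP-D3(BJ)/def2-SVP in the gas phase. Enthalpy brings a 6.2 kcal/mol barrier in enthalpy above the separated molecules at ωB97M-V/def2-TZVP//B3LYP-D3(BJ)/def2-SVP in the gas phase.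

The free energy of activation is the gap in Gibbs energy between the saddle point and its starting state, the quantity that enters a rate expression. For this step it stands as an 18.6 kcal/mol barrier in free energy (harmonic, 1 atm) above the separated molecules at ωB97M-V/def2-TZVP//B3LYP-D3(BJ)/def2-SVP in the gas phase. Going from electronic energy to free energy (harmonic, 1 atm) at B3LYP-D3(BJ)/def2-SVP in the gas phase raises the barrier, counted from the separated molecules, by 13.0 kcal/mol. The treatment of low modes gives a 19.3 kcal/mol barrier in free energy (low modes after Grimme, 1 atm) above the separated molecules at ωB97M-V/def2-TZVP//B3LYP-D3(BJ)/def2-SVP in the gas phase. The standard state is the last choice, with a 16.7 kcal/mol barrier in free energy (harmonic, 1 M) above the separated molecules at ωB97M-V/def2-TZVP//B3LYP-D3(BJ)/def2-SVP in the gas phase and a 17.4 kcal/mol barrier in free energy (low modes after Grimme, 1 M) above the separated molecules at ωB97M-V/def2-TZVP//B3LYP-D3(BJ)/def2-SVP in the gas phase as its two entries.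

The zero of the count can move as well, since the two partners form a complex at the reactant end of the path. Taking that complex as the start gives a 12.8 kcal/mol barrier in electronic energy above the complex of the two partners at ωB97M-V/def2-TZVP//B3LYP-D3(BJ)/def2-SVP in the gas phase. The same saddle point then shows a 14.2 kcal/mol barrier in free energy (harmonic, 1 atm) above the complex of the two partners at ωB97M-V/def2-TZVP//B3LYP-D3(BJ)/def2-SVP in the gas phase.

The gap between the two zeros comes next. Counted from the complex of the two partners the barrier in electronic energy at B3LYP-D3(BJ)/def2-SVP in the gas phase is 9.8 kcal/mol higher than counted from the separated molecules. The depth of the complex is no sharp number here: in a double-zeta basis close partners borrow each other's basis functions, and that lowers both the complex and the transition state by a few kcal/mol against the separated molecules.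

Where the step leads remains to be said. The path has a reaction energy of -44.3 kcal/mol in electronic energy between the minima at the two ends of the path at ωB97M-V/def2-TZVP//B3LYP-D3(BJ)/def2-SVP in the gas phase. The same minima show a reaction energy of -33.9 kcal/mol in electronic energy between the minima at the two ends of the path at B3LYP-D3(BJ)/def2-SVP in the gas phase. The two sides have a reaction energy of -51.6 kcal/mol in electronic energy between the separate, relaxed molecules of the two sides at ωB97M-V/def2-TZVP//B3LYP-D3(BJ)/def2-SVP in the gas phase. The blind forecast of -50.0 kcal/mol for the reaction energy in electronic energy between the separate, relaxed molecules of the two sides at ωB97M-V/def2-TZVP//B3LYP-D3(BJ)/def2-SVP in the gas phase lies 1.6 kcal/mol over the calculated value and counts as a hit.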